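Two carbon-oxygen bonds break and two form in `C[O:4][C@@H:3](C)[CH2:9][O:7]N>>C[O:4][CH2:9][C@@H:3](C)[O:7]N`. The molecule as drawn is a short chain in which a methoxy group and an aminooxy group sit on neighbouring carbons, one a methine that also carries a methyl group, the other a methylene. The two oxygen groups trade places: C3-O4 breaks, C9-O7 breaks, C3-O7 forms and C9-O4 forms, and the reacting atoms make a ring of four atoms at the transition state.

In the order reactant end of the path, transition state, product end, the bonds that change have these Wiberg orders (IAO basis, at B3LYP-D3(BJ)/def2-SVP): C3-O7 0.03, 0.28, 0.94; C9-O4 0.03, 0.42, 0.97; C3-O4 0.95, 0.34, 0.01; C9-O7 0.96, 0.37, 0.03. C3-O4 is the link from the methoxy oxygen to the methine carbon, and C3-O7 joins that same carbon to the aminooxy oxygen; among the bonds that form or break the one furthest along at the transition state is C3-O4, which breaks, at 65% of its change in bond order; the one least far along is C3-O7, which forms, at 28%. The synchronicity at the transition state is 0.80: it is counted over the bonds that form or break (C3-O7, C9-O4, C3-O4 and C9-O7), and 1 would mean that all of them have gone through the same share of their change in bond order. In the mode that belongs to the single imaginary frequency of 783i cm-1 at the transition state, C9-O4 and C9-O7 have the largest shares of the stretching of the four forming and breaking bonds: 38% and 37%.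

Again reactant end, transition state, product end of the path: the labelled atoms' IAO charges, at B3LYP-D3(BJ)/def2-SVP, in e: C3 0.09, 0.12, 0.12; O4 -0.40, -0.49, -0.38; C9 -0.04, -0.01, -0.04; O7 -0.33, -0.46, -0.34. O7 is the oxygen that carries the amino group, bonded to the methylene carbon on the left of the drawing and to the methine carbon on the right; at the transition state O7 is more negative than at the reactant end of the path, by 0.13 e, and than at the product end, by 0.12 e. The Wiberg orders of an atom's own changing bonds, summed at the reactant end of the path, then at the transition state, then at the product end: O7 (C3-O7 and C9-O7): 0.99, 0.65, 0.97, with its lowest value at the transition state. Lowest at the transition state, by 0.10 or more against both ends, in 95, neither lowest nor highest by that much in 5, highest in 0: that is how the sum of the orders of an atom's changing bonds stands in every 100 labelled atoms, in the steps computed for this set as this one was, that have two or more such bonds and are more negative at the transition state than at either end of the path; O7 is among the 95 with the lowest sum at the transition state.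

For this swap of the methoxy and aminooxy groups between C3 and C9, the calculation gives an 84.9 kcal/mol barrier in electronic energy above the minimum at the reactant end of the path at ωB97M-V/def2-TZVP//B3LYP-D3(BJ)/def2-SVP in the gas phase.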